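The methyl member is `c1ccc([C:5]([CH:9]=[C:3]=[O:8])=[O:4])cc1.C[C:7]#[CH:6]>>C[c:7]1[o:4][c:5](-c2ccccc2)[cH:9][c:3](=[O:8])[cH:6]1`, and the methoxy member is `c1ccc([C:5]([CH:9]=[C:3]=[O:8])=[O:4])cc1.CO[C:7]#[CH:6]>>CO[c:7]1[o:4][c:5](-c2ccccc2)[cH:9][c:3](=[O:8])[cH:6]1`.

The pair shown is made of two reactions of a single class: from left to right as drawn, a [4+2] cycloaddition of an alpha-oxoketene with an alkyne to a 4H-pyran-4-one each time.

Same in both: the left-hand side holds the alpha-oxoketene with its phenyl ketone, and each right-hand side is one molecule containing every heavy atom of the two partners. In the ketene partner, C3 is double-bonded to O8 and to C9; C9 is bonded to C5, and C5 carries the ketone oxygen O4 and the phenyl group. The other partner is a terminal alkyne, C7 triple-bonded to C6, with hydrogen on C6.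

The right-hand side is a six-membered ring with one ring oxygen, a ring carbonyl and a phenyl substituent. Its atoms in order are O4, C5, C9, C3, C6 and C7, closing back on O4, with O8 outside the ring on C3.

Two bonds are new: O4-C7 and C3-C6. No pair of atoms bonded on the left comes apart on the right. With the ring written in localised bonds, O4-C5 drops to a single bond, C9-C3 drops to a single bond, C5-C9 rises to a double bond, and C7-C6 is triple on the left and double on the right.

The one change between the members is the group on C7: in the methyl member a methyl group, bonded through its carbon; in the methoxy member a methoxy group, bonded through its oxygen. On the left the group sits on C7, an atom whose bonds change, the alkyne carbon without hydrogen. On the right it sits on C7 again, now a ring carbon bonded to O4 and C6.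

Only the medium changes; the reaction energies stay electronic and at B3LYP-D3(BJ)/def2-SVP; in the solvent model no structure is relaxed again: reactants and products stand as optimised in the gas phase; a difference of 1.0 kcal/mol or less is too close to call; above that, the lower reaction energy is the more negative or less positive one; a reaction energy is, for both members, the difference between the separate, relaxed molecules of the two sides, left-hand side subtracted from right-hand side.

In the gas phase the methyl member shows a reaction energy of -63.6 kcal/mol, the methoxy member one of -75.8 kcal/mol; the two differ by 12.2 kcal/mol, with the methoxy member the lower.

The reaction energies in a conductor-like polarizable continuum model of acetonitrile are -63.1 kcal/mol (the methyl member) and -75.4 kcal/mol (the methoxy member); the difference comes to 12.3 kcal/mol, and the lower value belongs to the methoxy member.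

Subtracting the methyl member's reaction energy from the methoxy member's gives the energy of a formal exchange: the methoxy member's reaction forwards, the methyl member's backwards.

The shifts from the gas phase to the conductor-like model of acetonitrile are +0.5 kcal/mol (the methyl member) and +0.4 kcal/mol (the methoxy member); with its sign, the difference is -12.2 kcal/mol before and -12.3 kcal/mol after the change, 0.1 kcal/mol apart.

Within the class (333 counted pairs from 229 reactions), by size, reaction energies shift by 0.9 kcal/mol in the median and differences change by 0.4 kcal/mol; eight in ten differences change by no more than 1.1 kcal/mol; for the 217 pairs that can be ranked in the gas phase, the ranking in the conductor-like model of acetonitrile is the same in 196, reversed in 1 and too close to call in 20; this pair is part of that count.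

In the case of one more pair from this class, no correction is applied: the difference in the gas phase is taken over in the conductor-like model of acetonitrile, and eight times out of ten that misses by 1.1 kcal/mol or less; in 196 of the 217 ranked pairs the lower member stays the same; the 0.4 kcal/mol of a difference compares with 0.9 kcal/mol for a reaction energy on its own: at least double; what is measured is the change of medium, not the error of the continuum model.

This pair's own difference changes by 0.1 kcal/mol between the two settings, within the rule's 1.1 kcal/mol; in the gas phase as in the conductor-like model of acetonitrile, the lower reaction energy belongs to the methoxy member.

How often such an estimate holds was counted on some computed cases of the class; for further cases it may hold less often.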